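`C[N+:1]([C-:5](Cl)[CH:9]=[CH2:7])=[CH2:6]>>C[N:1]1[C:5](Cl)=[CH:9][CH2:7][CH2:6]1`

`C[N+:1]([C-:5](c1ccccc1)[CH:9]=[CH2:7])=[CH2:6]>>C[N:1]1[C:5](c2ccccc2)=[CH:9][CH2:7][CH2:6]1`

Taken from left to right as drawn, each of the two reactions is a 1,5-electrocyclisation of a C-vinyl azomethine ylide.

One group is changed from one reaction to the other: C5 bears a chlorine atom in the chloro member and a phenyl ring in the phenyl member. On the left-hand side of each reaction stands an open chain. N1 carries a formal positive charge, a methyl group and a double bond to the methylene end C6. C5, joined to N1 by a single bond, carries a formal negative charge and the vinyl unit made up of C9 and C7. On the right-hand side stands a neutral five-membered ring of N1, C5, C9, C7 and C6. In both reactions the new bond C6-C7 forms and closes that ring. N1-C6 drops to a single bond, C9-C7 drops to a single bond, and C5-C9 rises to a double bond. No pair of atoms bonded on the left-hand side is separated on the right-hand side. On each side the changed group sits directly on C5, an end of C5-C9. C5 is separated from C6 by N1 and from C7 by C9.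

Lower means further towards the negative; at 1.0 kcal/mol or less apart, two reaction energies are too close to call; right-hand side less left-hand side, taken between the reactant and the product, each at its lowest located minimum: that is either member's reaction energy; what is compared throughout is the electronic reaction energy in the gas phase; at neither level is a structure relaxed again: reactants and products stand as optimised at B3LYP-D3(BJ)/def2-SVP. For the reaction energy at B3LYP/def2-SVP the calculation returns -37.4 kcal/mol for the chloro member and -39.4 kcal/mol for the phenyl member; the phenyl member's reaction energy is the lower of the two, by 2.0 kcal/mol. The chloro member's reaction energy at B3LYP-D3(BJ)/def2-SVP amounts to -37.5 kcal/mol, the phenyl member's to -38.7 kcal/mol; the phenyl member's reaction energy is the lower of the two, by 1.2 kcal/mol. Run the phenyl member's reaction forwards and the chloro member's backwards, on paper: the energy of that exchange is the phenyl member's reaction energy less the chloro member's. Putting B3LYP-D3(BJ)/def2-SVP in place of B3LYP/def2-SVP shifts the chloro member's reaction energy by -0.1 kcal/mol and the phenyl member's by +0.7 kcal/mol; the difference reads -2.0 kcal/mol at B3LYP/def2-SVP and -1.2 kcal/mol at B3LYP-D3(BJ)/def2-SVP and so changes by 0.8 kcal/mol. In this class, where 154 pairs of 112 reactions are counted, 0.2 kcal/mol is the median size of a difference's change, 0.6 kcal/mol that of a reaction energy's shift; in eight pairs out of ten the change is 0.8 kcal/mol or less; a lower member can be named at B3LYP/def2-SVP in 129 pairs: at B3LYP-D3(BJ)/def2-SVP the same member is lower in 126, the other in none, and the call is too close in 3; this pair was itself counted for the class. On a further pair from this class, no correction is applied: the difference at B3LYP/def2-SVP is taken over at B3LYP-D3(BJ)/def2-SVP, and eight times out of ten that misses by 0.8 kcal/mol or less; in 126 of the 129 ranked pairs the lower member stays the same; single reaction energies are shifted at least twice as much, 0.6 kcal/mol against 0.2 kcal/mol in the median; the counts compare one setting with the other and give no verdict on either level. The rule, applied to this pair, misses by 0.8 kcal/mol, within the 0.8 kcal/mol allowed; at B3LYP/def2-SVP as at B3LYP-D3(BJ)/def2-SVP, the lower reaction energy belongs to the phenyl member.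

How often such an estimate holds was counted on some computed cases of the class; for further cases it may hold less often.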